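The bonds to be made and broken can be read from `C[C:8](C)=[NH+:7][O-:5].C[CH2:4][CH:6]=O>>C[C:8](C)([NH:7][O:5][CH:6]=O)[CH2:4]C`. C8-C4 and C6-O5 form, and C4-C6 breaks. C8-N7 drops to a single bond. In the charged reactant, C8 carries two methyl groups and is doubly bonded to N7; N7 carries the positive charge and O5 the negative one. In the aldehyde, C4 is the methylene carbon next to the carbonyl carbon C6. The ethyl group therefore moves from C6 to C8, and C6, with its oxygen and hydrogen, ends on O5. At the saddle point the reacting atoms C8, N7, O5, C6 and C4 form a ring of five atoms. This saddle point and the minima on both sides were optimised at B3LYP-D3(BJ)/def2-SVP in the gas phase; every other level named here is a single point on those geometries.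

How high is the barrier of this step, and how far does that number differ from level to level? What does the dispersion term contribute? Barriers are counted from the separated molecules; unless something else is named they are given in electronic energy, in the gas phase, at B3LYP-D3(BJ)/def2-SVP. The shifts come ahead of the barriers themselves. The name of the geometry's own level carries the dispersion term, and the calculation separates its share: at B3LYP-D3(BJ)/def2-SVP, in electronic energy, the D3(BJ) dispersion term lowers the barrier, counted from the separated molecules, by 8.0 kcal/mol. For the remaining single-point level, in electronic energy in the gas phase, the change from B3LYP-D3(BJ)/def2-SVP to M06-2X/def2-TZVP//B3LYP-D3(BJ)/def2-SVP raises the barrier, counted from the separated molecules, by 4.1 kcal/mol. The barriers themselves now stand in the same order of levels. As computed, the barrier in electronic energy above the separated molecules in the gas phase, always with the saddle point and the minima on both sides as optimised at B3LYP-D3(BJ)/def2-SVP, comes to 51.0 kcal/mol at B3LYP-D3(BJ)/def2-SVP, 59.0 kcal/mol at B3LYP/def2-SVP and 55.0 kcal/mol at M06-2X/def2-TZVP.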